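In `C[Si:7](C)(C)[CH2:1][C:3](c1cccc(Cl)c1)=[O:2]>>C[Si:7](C)(C)[O:2][C:3](c1cccc(Cl)c1)=[CH2:1]`, the bond Si7-O2 has to be made and the bond Si7-C1 has to be broken.

The step drawn here, read from left to right, is a 1,3-shift of a silyl group from carbon to oxygen.

What are the two molecules? The one on the left is a ketone: C3 carries the carbonyl oxygen O2, the methylene carbon C1 and an aryl ring. The silicon atom Si7 is bonded to C1 and to three methyl groups, which makes it a trimethylsilyl group on the carbon next to the carbonyl carbon. The one on the right is a silyl enol ether: O2 is bonded to C3 and to Si7, and C1 is a methylene end joined to C3 by a double bond. The same atoms stand on both sides, so the two structures are isomers, and neither carries a formal charge.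

Which bonds change, and in what way? Si7-O2 forms. Si7-C1 breaks. C1-C3 rises to a double bond. C3-O2 drops to a single bond. One bond forms and one breaks, and the other two keep their atoms and change in order.

Where does the silicon go? Si7 starts on C1 and ends on O2. Both of these atoms are bonded to C3 in the left structure and in the right one, so the silyl group moves between two neighbours of a single carbon. C3 stays bonded to C1, to O2 and to its aryl ring throughout the drawn change.

What does the step bear at its reacting atoms? C1 has two hydrogens, and these stay on it from left to right. O2 has no substituent in the ketone, and its one new partner is Si7. Si7 keeps its three methyl groups. C3 bears the aryl ring, a phenyl ring with one chlorine at a meta position, counted from the ring carbon bonded to C3. The chlorine sits on the ring and on none of the reacting atoms, and the remaining ring positions carry hydrogen.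

Energies are electronic, at B3LYP-D3(BJ)/def2-SVP in the gas phase, counted from the minimum at the reactant end of the path; how far a bond has come means the share made of its change in Wiberg bond order between the path's two ends. The step has a barrier of 34.1 kcal/mol and a reaction energy of -6.6 kcal/mol. The saddle point in numbers: Si7-O2 1.98 Å (bond order 0.40) and Si7-C1 2.30 Å (bond order 0.36).

On the mean the two forming and breaking bonds have come 54% of their way at the saddle point; the 56 steps of its class computed alike show a median of 54%, eight of ten between 52% and 55%: this step lies at that median. Up to a reaction energy of -7.7 kcal/mol, their median, these steps make up the more downhill half, with saddle points at a median of 54%; the other half at 54%: within a point of each other: in this class the two halves do not part; this step is of the less downhill half. Three classes, computed alike and ordered by their median reaction energies, each with that median and, behind it, the median of how far the bonds have come at its saddle points: 123 steps of the kind a 1,3-dipolar cycloaddition of an azomethine imine to an alkene: -37.4 kcal/mol, 31%; this step's own class, 56 steps: -7.7 kcal/mol, 54%; 51 steps of the kind a ring opening of an aziridine to an azomethine ylide: -1.2 kcal/mol, 58%. Eight of ten or more of the steps of this step's class keep within 2 points of its median; allow for as much on a next step of the class. At the more reliable ωB97M-V/def2-TZVP the median reaction energy for the ring opening of an aziridine to an azomethine ylide would be about +7 kcal/mol in place of -1.2 kcal/mol, so over half of the steps counted for it are uphill, not downhill.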